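`c1ccc([N+:3](=[CH2:5])[O-:9])cc1.[CH:7]#[CH:8]`

Start with the ring of five reacting atoms at the saddle point, N3, C5, C7, C8 and O9, in the step as drawn: `c1ccc([N+:3](=[CH2:5])[O-:9])cc1.[CH:7]#[CH:8]>>c1ccc([N:3]2[CH2:5][CH:7]=[CH:8][O:9]2)cc1`. As drawn, from left to right, this step is a 1,3-dipolar cycloaddition of a nitrone to an alkyne.

Now read the two sides with me. What changes? Two bonds form, C5-C7 and O9-C8. C5-N3 drops to a single bond, and C7-C8 drops to a double bond. The carbon ring on N3 is drawn alike on both sides.

Where were the structures found? The saddle point and the minima on both sides were optimised at B3LYP-D3(BJ)/def2-SVP, in the gas phase, and every other level you meet today is a single point on those geometries. That leaves two open questions for you. How high is the barrier at each level? And how far apart do the levels put it?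

One convention before any energy: unless something else is named, barriers are counted from the separated molecules and given in electronic energy, in the gas phase, at B3LYP-D3(BJ)/def2-SVP. So what does the geometry's own level say? You begin with a barrier that comes to 5.2 kcal/mol above the separated molecules, in electronic energy at B3LYP-D3(BJ)/def2-SVP in the gas phase.

Now take the other levels, one at a time. The first single point brings a barrier that comes to 7.1 kcal/mol above the separated molecules, in electronic energy at M06-2X/6-31G(d)//B3LYP-D3(BJ)/def2-SVP in the gas phase. Next on your list stands a barrier that comes to 8.0 kcal/mol above the separated molecules, in electronic energy at ωB97X-D/def2-SVP//B3LYP-D3(BJ)/def2-SVP in the gas phase. Keep that functional, change the basis set, and you have a barrier that comes to 11.6 kcal/mol above the separated molecules, in electronic energy at ωB97X-D/def2-TZVP//B3LYP-D3(BJ)/def2-SVP in the gas phase. Hold that basis set, change the functional, and the calculation offers a barrier that comes to 10.2 kcal/mol above the separated molecules, in electronic energy at ωB97M-V/def2-TZVP//B3LYP-D3(BJ)/def2-SVP in the gas phase.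

What about the two ends of the step? The geometry's own level gives a reaction energy that comes to -56.0 kcal/mol between the separate, relaxed molecules of the two sides, in electronic energy at B3LYP-D3(BJ)/def2-SVP in the gas phase. In the same order as before, you next write down a reaction energy that comes to -60.1 kcal/mol between the separate, relaxed molecules of the two sides, in electronic energy at M06-2X/6-31G(d)//B3LYP-D3(BJ)/def2-SVP in the gas phase. Then comes a reaction energy that comes to -60.9 kcal/mol between the separate, relaxed molecules of the two sides, in electronic energy at ωB97X-D/def2-SVP//B3LYP-D3(BJ)/def2-SVP in the gas phase. The next entry is a reaction energy that comes to -53.4 kcal/mol between the separate, relaxed molecules of the two sides, in electronic energy at ωB97X-D/def2-TZVP//B3LYP-D3(BJ)/def2-SVP in the gas phase. You close this round with a reaction energy that comes to -53.9 kcal/mol between the separate, relaxed molecules of the two sides, in electronic energy at ωB97M-V/def2-TZVP//B3LYP-D3(BJ)/def2-SVP in the gas phase.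

Back to the barrier, then, and to the second question. How far does each level stand from the geometry's own? Take them in the same order. Set against B3LYP-D3(BJ)/def2-SVP, M06-2X/6-31G(d)//B3LYP-D3(BJ)/def2-SVP raises the barrier, counted from the separated molecules, by 1.9 kcal/mol; both barriers are in electronic energy in the gas phase. For the next one, set against B3LYP-D3(BJ)/def2-SVP, ωB97X-D/def2-SVP//B3LYP-D3(BJ)/def2-SVP raises the barrier, counted from the separated molecules, by 2.8 kcal/mol; both barriers are in electronic energy in the gas phase. With the basis set changed, set against B3LYP-D3(BJ)/def2-SVP, ωB97X-D/def2-TZVP//B3LYP-D3(BJ)/def2-SVP raises the barrier, counted from the separated molecules, by 6.4 kcal/mol; both barriers are in electronic energy in the gas phase. And for the last of the four, set against B3LYP-D3(BJ)/def2-SVP, ωB97M-V/def2-TZVP//B3LYP-D3(BJ)/def2-SVP raises the barrier, counted from the separated molecules, by 5.0 kcal/mol; both barriers are in electronic energy in the gas phase.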